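What happens to the ring opening when the group on the carbonyl carbon is changed from 3-chlorophenyl to methoxymethyl?

Let us begin with what stays the same in both reactions. Each reactant carries the same four-membered ring, with a carbonyl group on its nitrogen. The methoxymethyl member is drawn as `COCC(=O)[N:5]1[CH:1]=[CH:4][CH2:6]1>>COCC(=O)/[N:5]=[CH:1]/[CH:4]=[CH2:6]`, and the 3-chlorophenyl member as `O=C(c1cccc(Cl)c1)[N:5]1[CH:1]=[CH:4][CH2:6]1>>O=C(c1cccc(Cl)c1)/[N:5]=[CH:1]/[CH:4]=[CH2:6]`.

Walk round the ring with me. N5 is bonded to C1, to C6 and to the carbonyl carbon. C1 carries a double bond to C4, and C4 is joined to C6, the methylene carbon of the ring. In both reactions N5-C6 breaks. N5-C1 rises to a double bond, C4-C6 rises to a double bond, and C1-C4 drops to a single bond. The ring has opened to a chain, with C6 as its methylene end and the carbonyl group still on N5.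

Now the one thing that differs. In one member the group on the carbonyl carbon is 3-chlorophenyl, a six-membered carbon ring bearing a chlorine. In the other it is methoxymethyl, a methylene carbon bearing a methoxy group. The varied group stands on no reacting atom but on a neighbour of one: its carbonyl carbon is the neighbour of N5, the atom that loses a bond. Three questions are open, then. Does a change at that distance touch the barrier? What does it do at the bond that breaks? And where does each reaction end?

Take the barrier to begin with. A word on reading the energies: unless the sentence names something else, read every energy as electronic energy at ωB97M-V/def2-TZVP on geometries from B3LYP-D3(BJ)/def2-SVP in the gas phase and every barrier as measured from the reactant at its lowest located minimum. In the calculation, from the 3-chlorophenyl member to the methoxymethyl member the barrier in electronic energy above the reactant at its lowest located minimum at ωB97M-V/def2-TZVP//B3LYP-D3(BJ)/def2-SVP in the gas phase goes up by 1.2 kcal/mol, from 36.0 kcal/mol to 37.2 kcal/mol.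

Next, look at each transition state. One more word on terms: charges are IAO charges and bond orders are Wiberg bond orders in the IAO basis, at B3LYP-D3(BJ)/def2-SVP. The carbonyl group that carries the change sits on N5. The bond to examine is N5-C6. How long is that bond in each member, and what charge do its two end atoms carry? The two members are about the same in the N5-C6 distance, the charge on N5 and the charge on C6, all at the transition state. And where on the path does each saddle point stand? The transition state is central in both members.

Then go on to the open chains at the end of the path, where the reaction energy in electronic energy between the reactant and the product, each at its lowest located minimum at ωB97M-V/def2-TZVP//B3LYP-D3(BJ)/def2-SVP in the gas phase for the 3-chlorophenyl member, -13.8 kcal/mol, is lower than that for the methoxymethyl member, -9.1 kcal/mol.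

One more look at the barrier, for you to set beside the earlier pair: the barrier in electronic energy above the reactant at its lowest located minimum at B3LYP-D3(BJ)/def2-SVP in the gas phase for the methoxymethyl member, 35.8 kcal/mol, is higher than that for the 3-chlorophenyl member, 34.4 kcal/mol.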